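`C=[C:1]1[O:5][C:2](=O)[C@:4]1(C)C(=O)C(F)(F)F`

The bonds to follow, C4-C2 and O5-C1, stand in this labelled reaction: `C=[C:1]1[O:5][C:2](=O)[C@:4]1(C)C(=O)C(F)(F)F>>C=[C:1]=[C:4](C)C(=O)C(F)(F)F.O=[C:2]=[O:5]`. As drawn, from left to right, this step is a loss of carbon dioxide from a 4-alkylidene beta-lactone to an allene. The reactant `C=[C:1]1[O:5][C:2](=O)[C@:4]1(C)C(=O)C(F)(F)F` contains a four-membered ring of three carbons and one oxygen. Within that ring, C2 is the lactone carbonyl carbon, bonded to O5 and C4, and its carbonyl oxygen lies outside the ring. C1 is bonded to O5 and C4 and carries a methylene end through a double bond. C4 is the stereocentre of the reactant: besides its ring bonds to C1 and C2, it bears a methyl group and a trifluoroacetyl group. Two ring bonds break, C4-C2 and O5-C1, and these cut the ring into two pieces. One piece is made up of C2, O5 and the carbonyl oxygen on C2. In it, C2-O5 rises to a double bond, which gives carbon dioxide, `O=C=O`. The other piece is made up of C1, C4 and everything attached to them. In it, C4-C1 rises to a double bond, which gives the allene `C=[C:1]=[C:4](C)C(=O)C(F)(F)F`. C1 is now the central allene carbon, doubly bonded to both the methylene carbon and C4. On the product side, C4 is no longer a stereocentre, and the trifluoroacetyl group is attached to the end of the allene. Throughout this class one molecule becomes two; the level is B3LYP-D3(BJ)/def2-SVP in the gas phase, for geometries and harmonic frequencies too; both reaction energies are differences between the separate, relaxed molecules of the two sides, product side less reactant side; 298.15 K, every species an ideal gas at 1 atm. The correction of this step is -14.4 kcal/mol: its reaction energy is -6.8 kcal/mol in electronic energy and -21.2 kcal/mol in free energy. By itself the entropy term is -12.5 kcal/mol: each of the two products has translation and rotation of its own, where the one reactant had a single share; the rest of the correction, -1.9 kcal/mol, is zero-point energy and thermal enthalpy. Class aside, over 8,144 computed steps in which one molecule becomes two, none larger than 24 non-hydrogen atoms, -15.1 kcal/mol is the median correction, and from -17.1 kcal/mol to -13.3 kcal/mol lie four in five; where no class is known, take 15.1 kcal/mol off the electronic reaction energy and keep a margin of 2.0 kcal/mol. That margin comes from the steps counted, most of which lose a small molecule, and does not hold for every class: many steps that split a molecule take off about 18 kcal/mol. Among 60 counted steps of this class the median correction is -14.1 kcal/mol; -14.3 kcal/mol to -13.6 kcal/mol holds four in five; this step lies under that range. The class's rule gives a further step's reaction energy in free energy as its electronic reaction energy less 14.1 kcal/mol, give or take 0.5 kcal/mol (how far that range reaches from its median); the margins told here describe the correction's spread, not the reaction energy's accuracy. This step by the coarser rule: -21.9 kcal/mol, against -21.2 kcal/mol from the calculation, a gap of 0.7 kcal/mol, inside that rule's margin of 2.0 kcal/mol. Worked with the class's median, -6.8 kcal/mol less 14.1 kcal/mol comes to -20.9 kcal/mol, 0.3 kcal/mol from the computed -21.2 kcal/mol, inside the class's margin of 0.5 kcal/mol; the nearer estimate is the class's; since the class's margin is the longer side of the class's range, a step beyond the end nearer the median can still lie inside that margin.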